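I start from the bonds in `C1CC1[NH2+:4][BH3-:1].Fc1cccc([N:2]=[CH2:8])c1>>C1CC1[NH:4][BH2:1].Fc1cccc([NH:2][CH3:8])c1`: H4-N2 and H1-C8 form, H4-N4 and B1-H1 break.

As drawn, from left to right, this step is a transfer of two hydrogens from an amine borane to an imine.

I read the left side. H4 is bonded to N4, and N4 also carries the cyclopropyl ring and B1. H1 is bonded to B1. N4 is formally positive and B1 formally negative. In the other molecule, N2 carries the fluorophenyl ring and a double bond to C8, a methylene end. C8-N2 drops to a single bond. So N2 takes H4 and C8 takes H1. I count hydrogens to check this. B1 carries three on the left and two on the right. N4 carries two on the left and one on the right. C8 goes from two to three, and N2 from none to one. Neither ring has a bond on my list.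

Now the open questions. How high is the saddle point between these two ends? Does that height stay put when the kind of energy changes? From which zero do I count it?

I fix a convention before I quote anything. What follows is electronic energy at ωB97M-V/def2-TZVP on geometries from B3LYP-D3(BJ)/def2-SVP in the gas phase, with each barrier counted from the separated molecules, wherever nothing else is named.

The bare saddle point stands at an 8.6 kcal/mol barrier at ωB97M-V/def2-TZVP//B3LYP-D3(BJ)/def2-SVP in the gas phase, in electronic energy, above the separated molecules. I take that as my reference. With zero-point energy I have a 7.5 kcal/mol barrier at ωB97M-V/def2-TZVP//B3LYP-D3(BJ)/def2-SVP in the gas phase, in electronic energy with zero-point energy, above the separated molecules. Enthalpy is the next kind, and it brings a 7.0 kcal/mol barrier at ωB97M-V/def2-TZVP//B3LYP-D3(BJ)/def2-SVP in the gas phase, in enthalpy, above the separated molecules. I turn to free energy and write down a 19.3 kcal/mol barrier at ωB97M-V/def2-TZVP//B3LYP-D3(BJ)/def2-SVP in the gas phase, in free energy (harmonic, 1 atm), above the separated molecules. The low modes get their own treatment next, which leaves me with a 20.8 kcal/mol barrier at ωB97M-V/def2-TZVP//B3LYP-D3(BJ)/def2-SVP in the gas phase, in free energy (low modes after Grimme, 1 atm), above the separated molecules.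

One choice remains among the kinds of energy. The standard state of a free energy says at which reference concentration each species is counted. Switching it on the harmonic treatment yields a 17.4 kcal/mol barrier at ωB97M-V/def2-TZVP//B3LYP-D3(BJ)/def2-SVP in the gas phase, in free energy (harmonic, 1 M), above the separated molecules. With the low-mode treatment kept, I land on an 18.9 kcal/mol barrier at ωB97M-V/def2-TZVP//B3LYP-D3(BJ)/def2-SVP in the gas phase, in free energy (low modes after Grimme, 1 M), above the separated molecules.

So far I have counted from molecules kept apart. Now I ask where the count begins. Two partners can also start from the complex that they form. Placed on that zero, the saddle point stands at a 19.5 kcal/mol barrier at ωB97M-V/def2-TZVP//B3LYP-D3(BJ)/def2-SVP in the gas phase, in electronic energy, above the complex of the two partners. Free energy gets the same treatment, and I write down an 18.4 kcal/mol barrier at ωB97M-V/def2-TZVP//B3LYP-D3(BJ)/def2-SVP in the gas phase, in free energy (low modes after Grimme, 1 M), above the complex of the two partners.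

How far apart do the two zeros lie? Counted from the complex of the two partners the barrier in electronic energy at B3LYP-D3(BJ)/def2-SVP in the gas phase is 13.8 kcal/mol higher than counted from the separated molecules. The depth of the complex is no sharp number here: in a double-zeta basis close partners borrow each other's basis functions, and that lowers both the complex and the transition state by a few kcal/mol against the separated molecules.

Where does the step lead? The path has a reaction energy of -28.4 kcal/mol at B3LYP-D3(BJ)/def2-SVP in the gas phase, in electronic energy, between the minima at the two ends of the path. The step has a reaction energy of -27.7 kcal/mol at ωB97M-V/def2-TZVP//B3LYP-D3(BJ)/def2-SVP in the gas phase, in electronic energy, between the minima at the two ends of the path.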